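Question: for the addition of one molecule of `O` to `C=CC(C)(C)C=O` with migration of the vinyl group, how high is the barrier, and what does the transition state look like?

The forecaster could see the drawn structures, the list of bonds that change, the method and the medium; it could see no energy, no length and no bond order. The drawn reaction is `C=[CH:8][C:3](C)(C)[CH:6]=[O:5].[OH2:9]>>C=[CH:8][CH:6]([OH:5])[C:3](C)(C)[OH:9]`. Partner A is `C=[CH:8][C:3](C)(C)[CH:6]=[O:5]`, which bears C3, O5, C6 and C8, and partner B is `[OH2:9]`, which bears H9 and O9. In the drawing the vinyl carbon C8 leaves the carbon that carries the two methyl groups. C3-C8 breaks and C6-C8 forms. The other molecule is split across the skeleton: O9-H9 breaks, C3-O9 forms and O5-H9 forms. The aldehyde group ends as an alcohol, C6-O5 drops to a single bond. The product `C=CC(O)C(C)(C)O` carries two hydroxyl groups on neighbouring carbons.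

From these structures the forecaster reasoned that no charge and no catalyst would help the carbon that gives up its vinyl group. The forecaster thought that the lone added molecule would be both a weak nucleophile and a weak acid. The forecaster judged that the two methyl groups and the bridging ability of the vinyl group should ease the migration somewhat. It reasoned that cleaving a carbon-carbon bond and an oxygen-hydrogen bond in the same motion should still be costly, and it expected a barrier above those of ordinary proton transfers or cycloadditions. For the geometry, the forecaster pictured the migrating carbon roughly midway between its old and its new neighbour. The breaking bond was expected to be slightly the shorter of the two, since the forecaster thought that scission would trail the attack on the carbonyl carbon. The forecaster concluded that making and breaking would be comparably advanced and that the skeleton should lie midway between the two minima.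

Now the calculation, starting with geometry. The reacting atoms at the saddle point form a ring of six atoms. For the new carbon-carbon contact the optimised structure has C6-C8 measuring 1.59 Å at the transition state, against C6-C8 measuring 1.50 Å at the product end of the path. The blind forecast of 2.15 Å for C6-C8 at the transition state was 0.56 Å too long. The old bond of the vinyl group starts with C3-C8 measuring 1.52 Å at the reactant end of the path, and the saddle point shows C3-C8 measuring 2.18 Å at the transition state. On this length, the forecast of 2.05 Å for C3-C8 was 0.13 Å too short, which counts as a hit. The two contacts of the added molecule to the skeleton appear as C3-O9 measuring 2.42 Å and O5-H9 measuring 1.58 Å, while its own bond to hydrogen appears as O9-H9 measuring 1.03 Å.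

How far has each bond come? A word on definitions: the charges are IAO charges and the bond orders are of Wiberg's kind, in the IAO basis, at B3LYP-D3(BJ)/def2-SVP. On the carbon side, C6-C8 has covered 79% of the way to its product bond order at the transition state, and C3-C8 has covered 79% of the way to its product bond order. On the side of partner B, C3-O9 has covered 14% of the way to its product bond order, and O5-H9 has covered 17% of the way to its product bond order. As for the sequence, along the path C6-C8 and C3-C8 change together, and along the path C3-C8 changes before C3-O9. Averaged over the set, the several forming and breaking bonds have made 41% of their change in bond order on average at the transition state. Position of the saddle point: the blind forecast that the transition state would be central holds: the transition state is central.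

What remains is the energy. The convention is this: unless something else is named, an energy here is an electronic energy at ωB97M-V/def2-TZVP on geometries from B3LYP-D3(BJ)/def2-SVP in the gas phase, and a barrier is counted from the complex of the two partners. The split of the cost between the two molecules is uneven: the electronic distortion energy of partner A at B3LYP-D3(BJ)/def2-SVP in the gas phase, 73.4 kcal/mol, is larger than that of partner B, 1.8 kcal/mol. Between its end points the step comes with a -4.0 kcal/mol reaction energy in electronic energy between the minima at the two ends of the path at ωB97M-V/def2-TZVP//B3LYP-D3(BJ)/def2-SVP in the gas phase. A second functional on the same geometries yields a barrier of 61.4 kcal/mol in electronic energy above the complex of the two partners at M06-2X/def2-TZVP//B3LYP-D3(BJ)/def2-SVP in the gas phase. The reference method finds a barrier of 61.2 kcal/mol in electronic energy above the complex of the two partners at ωB97M-V/def2-TZVP//B3LYP-D3(BJ)/def2-SVP in the gas phase. The blind forecast of 60.0 kcal/mol for the barrier in electronic energy above the complex of the two partners at ωB97M-V/def2-TZVP//B3LYP-D3(BJ)/def2-SVP in the gas phase was 1.2 kcal/mol too low, which counts as a hit.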